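Which bonds have to be broken and made, named by their atom labels, in `C[C:2]1(C)[CH:9]=[CH:4][C:6](c2ccc(Br)cc2)=[CH:5][S:1]1>>C[C:2](C)=[CH:9]/[CH:4]=[C:6](/c1ccc(Br)cc1)[CH:5]=[S:1]`, and what barrier does this step carry?

The step drawn here, read from left to right, is a six-electron ring opening of a 2H-thiopyran, in which the bond from sulfur to the saturated ring carbon breaks, to an open-chain thiocarbonyl compound with a cis middle double bond.

The one bond to be broken is S1-C2, and no two atoms that are unbonded in the reactant become bonded in the product; every other change is a change of bond order along the chain of atoms that the reactant already holds. The reactant has a six-membered ring made up of S1, C2, C9, C4, C6 and C5, with sulfur as its only atom other than carbon. C2 is the saturated ring carbon, and it bears two methyl groups besides its single bonds to S1 and C9. C9 and C4 each carry one hydrogen and are joined by a double bond. A single bond links C4 to C6, which bears a para-bromophenyl group and is joined by a double bond to C5. C5 carries one hydrogen and has a single bond to S1.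

S1-C2 breaks. In the same step, S1-C5, C2-C9 and C4-C6 each rise to a double bond, while C9-C4 and C6-C5 each drop to a single bond. In the open chain that results, S1 is a terminal atom bearing only its double bond to C5, C2 bears its two methyl groups and a double bond to C9, and C6 bears the para-bromophenyl group and a double bond to C4.

The two barriers are taken from the reactant at its lowest located minimum; one level serves throughout, B3LYP-D3(BJ)/def2-SVP, for geometries and harmonic frequencies too; free energies are for an ideal gas at 1 atm, 298.15 K; in this class one molecule passes through the saddle point.

Three terms lead from the electronic barrier to the free energy of activation: zero-point energy, thermal enthalpy, and minus the temperature times the entropy, each as a change.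

For this step the calculation gives 23.8 kcal/mol in electronic energy and 22.1 kcal/mol in free energy: its correction is -1.7 kcal/mol.

-0.3 kcal/mol is the entropy term by itself: translation and nearly all rotation of the single molecule carry through to the saddle point unchanged.

Over 53 counted steps of the class: a median correction of -1.6 kcal/mol, -2.2 kcal/mol to -1.4 kcal/mol for four in five; this step's correction lies inside that range.

Taking 1.6 kcal/mol off the electronic barrier of each of these steps gave the one in free energy to within 0.6 kcal/mol in at least four cases in five: the margin to keep.

Here: 23.8 kcal/mol less 1.6 kcal/mol leaves 22.2 kcal/mol, against 22.1 kcal/mol computed: 0.1 kcal/mol apart, inside the margin. On the same geometries the more reliable ωB97M-V/def2-TZVP gives this step an electronic barrier of 32.0 kcal/mol.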